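I read the groups around the reacting atoms off the drawing: `C(CCCCOc1[c:5]c(c(C(=O)C)cc1)OC[CH:7]=[CH2:6])N1CCc2ccccc2C1>>c12ccccc1CCN(C2)CCCCCOc1[c:5]2c(OC[CH:7][CH2:6]2)c(C(=O)C)cc1`

C5 is a ring carbon of the benzene ring, and it carries no hydrogen and no group. I look at its two ring neighbours. One bears an oxygen with a five-carbon chain on it, and that chain is bonded to a ring nitrogen. The other bears the oxygen of the allyl group. That oxygen holds a methylene, the methylene holds C7, and C7 is double-bonded to the terminal C6. An acetyl group sits on the next ring carbon along.

Now the bonds. One bond forms: C6-C5. Nothing breaks as drawn. C6-C7 turns into a single bond.

As drawn, the step is an attack of an aryl radical on an allyl group that makes a six-membered ring.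

Two questions are open. How far apart are C6 and C5 in the transition structure? How much has C6-C7 stretched there? I begin with the double bond. The computation finds C6-C7 of length 1.32 Å at the reactant end. I move on to the saddle point, which shows C6-C5 at 2.28 Å in the transition structure and C6-C7 measuring 1.35 Å at the saddle point. I set the product beside it, with C6-C5 of length 1.51 Å at the product end and C6-C7 measuring 1.49 Å in the path's last minimum.

That settles the geometry. I turn to the energy. How large is the barrier? Where does the step finish?

For the energies, barriers start from the starting minimum, in gas-phase electronic energy.

OrbMol v2 (a neural network potential) produced both energies and geometries.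

I take the climb next: the step has a barrier of 6.2 kcal/mol. I close the balance with a reaction energy of -33.7 kcal/mol between the minima at either end. The barrier comes from a single starting conformer. The potential approximates ωB97M-V with def2-TZVPD.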